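`COC(=O)C[N+:5](=[CH2:9])[O-:8].COC[C:1]#[CH:2]>>COC[C:1]1=[CH:2][O:8][N:5](CC(=O)OC)[CH2:9]1`

`C1CC1[N+:5](=[CH2:9])[O-:8].COC[C:1]#[CH:2]>>COC[C:1]1=[CH:2][O:8][N:5](C2CC2)[CH2:9]1`

The pair shown is made of two reactions of a single class: from left to right as drawn, a 1,3-dipolar cycloaddition of a nitrone to an alkyne each time.

The (methoxycarbonyl)methyl member and the cyclopropyl member share one partner on the left-hand side: an alkyne whose inner carbon C1 bears a methoxymethyl group and whose terminal carbon C2 bears a hydrogen. The second partner in each is a nitrone, in which N5 is double-bonded to the methylene carbon C9 and single-bonded to O8, with a formal positive charge on N5 and a formal negative charge on O8. The right-hand side of each member is a single neutral molecule containing a ring of five atoms, running O8, N5, C9, C1, C2 and back to O8. Two bonds are present on the right-hand side that are absent on the left: C9-C1 and O8-C2. The double bond C9-N5 drops to a single bond. C1-C2 is a triple bond on the left and a double bond on the right. The one group that is changed is the substituent on N5, which is an atom whose bonds change, and it stands there on both sides of each reaction. In the (methoxycarbonyl)methyl member, a methylene carbon joins N5 to the ester group. In the cyclopropyl member, a carbon of the three-membered ring is bonded directly to N5.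

The four reaction energies are electronic energies, computed at B3LYP-D3(BJ)/def2-SVP; a reaction energy is, for both members, the difference between the separate, relaxed molecules of the two sides, left-hand side subtracted from right-hand side; the structures of reactants and products were optimised once, in the gas phase, and both media use them; reaction energies are ranked with their signs, the more negative being the lower, and not ranked at 1.0 kcal/mol or less apart.

In the gas phase the (methoxycarbonyl)methyl member shows a reaction energy of -56.6 kcal/mol, the cyclopropyl member one of -51.5 kcal/mol, so that the (methoxycarbonyl)methyl member lies 5.1 kcal/mol lower.

For the reaction energy in a conductor-like polarizable continuum model of toluene the calculation returns -53.3 kcal/mol for the (methoxycarbonyl)methyl member and -49.2 kcal/mol for the cyclopropyl member; the difference comes to 4.1 kcal/mol, and the lower value belongs to the (methoxycarbonyl)methyl member.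

On paper, the cyclopropyl member's reaction forwards and the (methoxycarbonyl)methyl member's backwards add up to an exchange, whose energy is the cyclopropyl member's reaction energy less the (methoxycarbonyl)methyl member's.

The step from the gas phase to the conductor-like model of toluene changes the reaction energy of the (methoxycarbonyl)methyl member by +3.3 kcal/mol and that of the cyclopropyl member by +2.3 kcal/mol; the difference was +5.1 kcal/mol and becomes +4.1 kcal/mol: a change of 1.0 kcal/mol.

The count for this class covers 301 pairs built from 307 reactions: a reaction energy shifts by 2.9 kcal/mol in the median, a difference by 0.2 kcal/mol (sizes only); eight in ten differences change by 0.5 kcal/mol at most; of 193 pairs with a lower member in the gas phase, that member is still the lower in the conductor-like model of toluene in 183, the other one in none, and the call is too close in 10; this pair is part of that count.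

If a further pair from the class is to be judged, the difference in the gas phase serves as the estimate in the conductor-like model of toluene, to within 0.5 kcal/mol eight times out of ten; the lower member stays the lower in 183 of 193 pairs that can be ranked; the 0.2 kcal/mol of a difference compares with 2.9 kcal/mol for a reaction energy on its own: at least double; agreement between the two settings is counted; the accuracy of the continuum model is a separate matter.

This pair: a change of 1.0 kcal/mol in the difference, outside the 0.5 kcal/mol that covers eight pairs in ten; in the gas phase as in the conductor-like model of toluene, the lower reaction energy belongs to the (methoxycarbonyl)methyl member.

How often such an estimate holds was counted on some computed cases of the class; for further cases it may hold less often.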